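`C[C:2](C)(c1ccc(C#N)cc1)[C:9](=[O:7])[N-:1][Br:6]`

Start with what stays put. Both reactions share one reacting core, an anion with its negative charge drawn on N1. N1 carries Br6 and is bonded to the carbonyl carbon C9, and C9 is bonded to C2, which bears two methyl groups. One member runs `C[C:2](C)(c1ccc(C#N)cc1)[C:9](=[O:7])[N-:1][Br:6]>>C[C:2](C)(c1ccc(C#N)cc1)[N:1]=[C:9]=[O:7].[Br-:6]`. The other runs `CC(C)(C)[C:2](C)(C)[C:9](=O)[N-:1][Br:6]>>CC(C)(C)[C:2](C)(C)[N:1]=[C:9]=O.[Br-:6]`.

I read the bonds off the drawing. C2-N1 forms. C2-C9 breaks. N1-Br6 breaks, and bromide leaves. C9-N1 rises to a double bond.

One thing differs: the third group on C2. It is 4-cyanophenyl in one member and tert-butyl in the other. C2 gains one bond and loses another in this step. The change sits directly on a reacting atom.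

What does the swap do to the barrier? What does it do to the transition state? I take the barrier now. Energies are given in electronic energy at ωB97M-V/def2-TZVP//B3LYP-D3(BJ)/ma-def2-SVP (with p functions on hydrogen) in a conductor-like polarizable continuum model of water and a barrier is counted from the reactant at its lowest located minimum, unless something else is named; the geometries were optimised in that medium too. In the calculation, going from the 4-cyanophenyl member to the tert-butyl member lowers the barrier in electronic energy above the reactant at its lowest located minimum at ωB97M-V/def2-TZVP//B3LYP-D3(BJ)/ma-def2-SVP (with p functions on hydrogen) in a conductor-like polarizable continuum model of water by 1.6 kcal/mol, from 20.3 kcal/mol to 18.7 kcal/mol.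

Now each transition state. By bond order is meant the Wiberg bond order in the IAO basis, at B3LYP-D3(BJ)/ma-def2-SVP (with p functions on hydrogen). The group sits on C2, and two bonds at C2 change. I ask about those two. How does C2-N1 stand against C2-C9 in the tert-butyl member? At the transition state of the tert-butyl member, C2-N1 is less advanced than C2-C9. Then N1-Br6, the bond to the leaving bromine. How does C2-N1 stand against it in each member? At the transition state of the 4-cyanophenyl member, C2-N1 is less advanced than N1-Br6, and at the transition state of the tert-butyl member, C2-N1 is less advanced than N1-Br6.

I want the members side by side now, bond by bond, along with the evenness of the change. The two members are about the same in the mean share of their change in bond order that the three forming and breaking bonds have made, the share of its change in bond order that C2-N1 has made, the share of its change in bond order that C2-C9 has made, the share of its change in bond order that N1-Br6 has made and the synchronicity, all at the transition state. Where does the saddle point sit along the path? The transition state is central in both members.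

On to the end of the step. N1 now sits on C2, and C9 is bonded to N1 and to oxygen. The products are `CC(C)(N=C=O)c1ccc(C#N)cc1` and `CC(C)(C)C(C)(C)N=C=O`, each beside `[Br-]`. How do the two reaction energies stand? The calculation finds that the reaction energy in electronic energy between the separate, relaxed molecules of the two sides at ωB97M-V/def2-TZVP//B3LYP-D3(BJ)/ma-def2-SVP (with p functions on hydrogen) in a conductor-like polarizable continuum model of water for the tert-butyl member, -44.4 kcal/mol, is lower than that for the 4-cyanophenyl member, -39.9 kcal/mol.

I end with one more look at the pair of barriers. The calculation reports that the barrier in electronic energy above the reactant at its lowest located minimum at B3LYP-D3(BJ)/ma-def2-SVP (with p functions on hydrogen) in a conductor-like polarizable continuum model of water for the 4-cyanophenyl member, 13.9 kcal/mol, and that for the tert-butyl member, 13.0 kcal/mol, are about the same.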